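`O=[C:7]=[C:5](F)F.CC[C:6]#[C:3]C1CCC1`

In the structures as drawn, the ketene carbon C7 carries the oxygen and is double-bonded to C5, which bears two fluorine atoms; on the alkyne, C6 bears an ethyl group and C3 a cyclobutyl group. The reaction as drawn is `O=[C:7]=[C:5](F)F.CC[C:6]#[C:3]C1CCC1>>CC[C:6]1=[C:3](C2CCC2)[C:5](F)(F)[C:7]1=O`. As drawn, from left to right, this step is a [2+2] cycloaddition of a ketene with an alkyne to a cyclobutenone. The bonds C5-C3 and C7-C6 form, C5-C7 drops to a single bond, and C3-C6 drops from a triple to a double bond. The product `CCC1=C(C2CCC2)C(F)(F)C1=O` holds a four-membered ring bearing the ketone oxygen.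

How high is the barrier of this step? And what becomes of that figure when the kind of energy, the level of theory or the medium is changed? Energies are given in electronic energy at ωB97M-V/def2-TZVP//B3LYP-D3(BJ)/def2-SVP in the gas phase and a barrier is counted from the complex of the two partners, unless something else is named. The calculation gives the step a barrier of 5.9 kcal/mol at ωB97M-V/def2-TZVP//B3LYP-D3(BJ)/def2-SVP in the gas phase, in electronic energy, above the complex of the two partners.

The kinds of energy come first. Zero-point energy is the vibrational energy that a molecule retains even in its lowest vibrational state. With that term included, the step shows a barrier of 5.8 kcal/mol at ωB97M-V/def2-TZVP//B3LYP-D3(BJ)/def2-SVP in the gas phase, in electronic energy with zero-point energy, above the complex of the two partners. Enthalpy gives a barrier of 4.9 kcal/mol at ωB97M-V/def2-TZVP//B3LYP-D3(BJ)/def2-SVP in the gas phase, in enthalpy, above the complex of the two partners. The harmonic treatment of free energy gives a barrier of 8.3 kcal/mol at ωB97M-V/def2-TZVP//B3LYP-D3(BJ)/def2-SVP in the gas phase, in free energy (harmonic, 1 atm), above the complex of the two partners. The treatment of the low modes after Grimme gives a barrier of 7.3 kcal/mol at ωB97M-V/def2-TZVP//B3LYP-D3(BJ)/def2-SVP in the gas phase, in free energy (low modes after Grimme, 1 atm), above the complex of the two partners. With the standard state changed, the harmonic treatment yields a barrier of 8.3 kcal/mol at ωB97M-V/def2-TZVP//B3LYP-D3(BJ)/def2-SVP in the gas phase, in free energy (harmonic, 1 M), above the complex of the two partners. The Grimme treatment then yields a barrier of 7.3 kcal/mol at ωB97M-V/def2-TZVP//B3LYP-D3(BJ)/def2-SVP in the gas phase, in free energy (low modes after Grimme, 1 M), above the complex of the two partners.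

What do other levels give on the same geometries? On the geometries optimised at B3LYP-D3(BJ)/def2-SVP, the saddle point's and those of the minima on both sides, the barrier in electronic energy above the complex of the two partners in the gas phase comes to 4.2 kcal/mol at B3LYP-D3(BJ)/def2-SVP, 3.8 kcal/mol at B3LYP-D3(BJ)/def2-TZVP, 5.7 kcal/mol at M06-2X/def2-TZVP and 5.9 kcal/mol at ωB97M-V/def2-TZVP. Against the geometry's own level, in electronic energy in the gas phase, the change from B3LYP-D3(BJ)/def2-SVP to B3LYP-D3(BJ)/def2-TZVP//B3LYP-D3(BJ)/def2-SVP moves the barrier, counted from the complex of the two partners, by 0.4 kcal/mol: the two values count as about the same. For the second functional, in electronic energy in the gas phase, the change from B3LYP-D3(BJ)/def2-SVP to M06-2X/def2-TZVP//B3LYP-D3(BJ)/def2-SVP raises the barrier, counted from the complex of the two partners, by 1.5 kcal/mol.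

Continuum solvent models enter last. At B3LYP-D3(BJ)/def2-SVP, in electronic energy, a conductor-like polarizable continuum model of acetonitrile in place of the gas phase lowers the barrier, counted from the complex of the two partners, by 2.9 kcal/mol. For the second acetonitrile model, at B3LYP-D3(BJ)/def2-SVP, in electronic energy, the SMD (solvation model based on density) continuum model of acetonitrile in place of the gas phase lowers the barrier, counted from the complex of the two partners, by 2.7 kcal/mol. Toluene enters the same way: at B3LYP-D3(BJ)/def2-SVP, in electronic energy, a conductor-like polarizable continuum model of toluene in place of the gas phase lowers the barrier, counted from the complex of the two partners, by 1.6 kcal/mol. For the second toluene model, at B3LYP-D3(BJ)/def2-SVP, in electronic energy, the SMD (solvation model based on density) continuum model of toluene in place of the gas phase lowers the barrier, counted from the complex of the two partners, by 1.6 kcal/mol.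

Where does the step lead? The path spans a reaction energy of -68.6 kcal/mol at B3LYP-D3(BJ)/def2-SVP in the gas phase, in electronic energy, between the minima at the two ends of the path. The step has a reaction energy of -70.8 kcal/mol at ωB97M-V/def2-TZVP//B3LYP-D3(BJ)/def2-SVP in the gas phase, in electronic energy, between the minima at the two ends of the path.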